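A: The bonds to make and break stand in this drawing: `c1(n[c:4]([Cl:9])nc(Nc2ccc(N3C(=O)COCC3)cc2)n1)OCCN.C1CC[NH:2]C1>>c1c(ccc(c1)N1CCOCC1=O)Nc1nc(n[c:4]([NH+:2]2CCCC2)n1)OCCN.[Cl-:9]`. C4-N2 forms and C4-Cl9 breaks. The change drawn is an attack by a neutral amine on a heteroaryl carbon that bears chlorine.

B: What do the reactants look like?

A: The substrate carries a six-membered ring of alternating carbon and nitrogen atoms, and the pyrrolidine is a five-membered ring with one nitrogen. C4 is the ring carbon bearing Cl9, and N2 is the pyrrolidine nitrogen with its hydrogen. In the product N2 is bonded to C4, keeps that hydrogen and bears a formal positive charge, while Cl9 stands alone as chloride. Two neutral reactants give a cation and an anion.

B: How high is the barrier between those pictures? Which kind of energy does it use, and from which zero is it counted? Does one number say it all?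

A: Before any number: values are gas-phase electronic energy, measured from the separate molecules, save where noted. Structures and energies were computed with OrbMol v2 (a neural network potential). This step has a barrier that comes to 5.5 kcal/mol above the separate molecules, in electronic energy. The barrier is that of a single starting conformer.

B: That is the bare electronic energy. What does free energy say?

A: In the calculation this step has a barrier that comes to 21.2 kcal/mol above the separated molecules, in free energy (1 atm, 298 K, Grimme's treatment of low modes). Free energy in place of electronic energy lifts the barrier from the separated molecules by 15.7 kcal/mol.

B: What does the treatment of low modes after Grimme do?

A: It gives each vibration an entropy between that of a harmonic oscillator and that of a free rotor, the softer the vibration the closer to the rotor, and it leaves zero-point energy and enthalpy harmonic.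

B: Two molecules meet in this step. Does the zero of the count move the number?

A: The same saddle point also carries a barrier that comes to 15.9 kcal/mol above the complex of both partners, in electronic energy. Counting from the complex of the two partners instead of the separated molecules adds 10.4 kcal/mol to the electronic barrier.

B: And in free energy?

A: There this step has a barrier that comes to 17.3 kcal/mol above the complex of the two partners, in free energy.

B: Where does the step lead?

A: This step has a reaction energy of 3.1 kcal/mol between the path's two minima, with the products together as an ion pair (from the complex, not from the separate molecules), in electronic energy. The potential imitates ωB97M-V in def2-TZVPD. The energy of the saddle point was lowered by three tenths of a kcal/mol, a correction fitted to DFT on like steps.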